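`O=[C:5]1[O:9][C@H:8]2[CH:3]=[CH:2][C@:7]1(Cl)[CH:4]=[C:11]2c1ccco1`

Start with the bonds. C7-C5 has to break. C8-O9 has to break. That makes two bonds to break, and the drawing marks none to form. I write the step down: `O=[C:5]1[O:9][C@H:8]2[CH:3]=[CH:2][C@:7]1(Cl)[CH:4]=[C:11]2c1ccco1>>O=[C:5]=[O:9].Cl[c:7]1[cH:2][cH:3][cH:8][c:11](-c2ccco2)[cH:4]1`. The step drawn here, read from left to right, is a retro-Diels-Alder loss of carbon dioxide from the bicyclic adduct of a 2-pyrone and an alkyne.

Now I read the reactant, `O=[C:5]1[O:9][C@H:8]2[CH:3]=[CH:2][C@:7]1(Cl)[CH:4]=[C:11]2c1ccco1`, atom by atom. It holds a six-membered carbon ring. The ring atoms are C7, C2, C3, C8, C11 and C4, in that order. C2-C3 and C4-C11 are its two double bonds. C7 carries the chlorine. C8 carries one hydrogen. C11 carries the furan ring. C5 is the carbonyl carbon, bonded to C7 and to O9. O9 is bonded to C8. So C5 and O9 form a bridge of two atoms between C7 and C8.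

Now the right-hand side. C5 and O9 leave with the carbonyl oxygen as one small molecule, and O9-C5 rises to a double bond. The six ring carbons remain as one benzene ring. C7 keeps the chlorine and C11 keeps the furan ring. C4 stands between C7 and C11 on both sides of the arrow. That settles the atoms. What stays open is the energy and the shape of the path.

I turn to energies, and what follows is electronic energy at B3LYP-D3(BJ)/def2-SVP in the gas phase wherever nothing else is named, with each barrier counted from the minimum at the reactant end of the path. The bond orders are of Wiberg's kind, in the IAO basis.

How long are C7-C5 and C8-O9 near the reactant end? At 3% of the stretch of the path in which the bonds change the electronic energy at B3LYP-D3(BJ)/def2-SVP in the gas phase is 3.9 kcal/mol above the minimum at the reactant end of the path, with C7-C5 at 1.61 Å (bond order 0.82), C8-O9 at 1.58 Å (0.82).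

Where does the transition state lie? The transition state lies at 35% of the stretch of the path in which the bonds change.

How high is it? The climb comes out as a barrier in electronic energy above the minimum at the reactant end of the path at B3LYP-D3(BJ)/def2-SVP in the gas phase that comes to 14.8 kcal/mol. Beside it stands a barrier in electronic energy above the minimum at the reactant end of the path at ωB97M-V/def2-TZVP//B3LYP-D3(BJ)/def2-SVP in the gas phase that comes to 19.4 kcal/mol.

How far have the bond changes come at that saddle point? Judged by how far the bond changes have come at the transition state, 41% on average (under 40% early, over 60% late), the transition state is central; the per cent of the stretch says where it lies on the way, which is another measure. Along the path the bonds change in one stage.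

What do C7-C5 and C8-O9 look like beyond the transition state? At 74% of the stretch of the path in which the bonds change the electronic energy at B3LYP-D3(BJ)/def2-SVP in the gas phase is 6.9 kcal/mol below the minimum at the reactant end of the path, with C7-C5 at 2.20 Å (bond order 0.17), C8-O9 at 2.13 Å (0.10).

The point at 74% of that stretch is not the path's end: its energy stands 48.9 kcal/mol above the minimum at the product end of the path. The calculation gives a reaction energy of -55.8 kcal/mol in electronic energy between the minima at the two ends of the path at B3LYP-D3(BJ)/def2-SVP in the gas phase.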